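`C1CCC(/[N:1]=[CH:2]/[CH:6]=[N+:5]=[N-:7])C1`

This case is best approached from the drawing alone. N1 is the imine nitrogen, and it carries a cyclopentyl ring. Its partner in the double bond, C2, bears one hydrogen and is joined by a single bond to C6. C6 also bears one hydrogen and is the carbon of a diazo group, in which N5 stands in the middle with a formal positive charge and N7 at the terminus with a formal negative charge. The atoms N1, C2, C6, N5 and N7 thus form an open chain of five, with the cyclopentyl ring on one terminus and a bare nitrogen on the other. The step as drawn is `C1CCC(/[N:1]=[CH:2]/[CH:6]=[N+:5]=[N-:7])C1>>C1CCC([n:1]2[n:7][n:5][cH:6][cH:2]2)C1`. The step drawn here, read from left to right, is a ring closure of an alpha-diazoimine to a 1,2,3-triazole.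

The drawing names one new bond: N1-N7 forms and closes the chain. No bond breaks. The product has a new five-membered ring beside the cyclopentyl ring, with three nitrogen atoms in a row and two adjacent carbon atoms. The cyclopentyl ring stays on N1. C2-C6 gains double-bond character, and N1-C2 and N5-C6 drop to single bonds when the triazole is written with localised bonds. N5-N7 becomes part of the new ring.

The structures leave open the height of the barrier and the place of the transition state, and for these the calculation has to be consulted. The level is B3LYP-D3(BJ)/def2-SVP in the gas phase and the energies are given in electronic energy, unless something else is named; a barrier is counted from the minimum at the reactant end of the path. By bond order is meant the Wiberg bond order in the IAO basis, by charge the IAO charge.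

The atoms to look at along the path are N1 and N7, the two termini of the chain. 1% into the stretch of the path in which the bonds change, the electronic energy at B3LYP-D3(BJ)/def2-SVP in the gas phase stands at 5.6 kcal/mol above the minimum at the reactant end of the path; N1-N7 is 2.63 Å long (bond order 0.14).

How high is the barrier? The computed path has a 7.0 kcal/mol barrier in electronic energy above the minimum at the reactant end of the path at B3LYP-D3(BJ)/def2-SVP in the gas phase. Beside it stands a 9.0 kcal/mol barrier in electronic energy above the minimum at the reactant end of the path at ωB97M-V/def2-TZVP//B3LYP-D3(BJ)/def2-SVP in the gas phase.

Where does the transition state lie? The transition state comes at 30% of the stretch of the path in which the bonds change. What do N1 and N7 show at that point? 30% into the stretch of the path in which the bonds change, the electronic energy at B3LYP-D3(BJ)/def2-SVP in the gas phase stands at 7.0 kcal/mol above the minimum at the reactant end of the path; N1-N7 is 2.30 Å long (bond order 0.30). How far has the bond change come at the transition state? Judged by how far the bond change has come at the transition state, 20% (under 40% early, over 60% late), the transition state is early; the per cent of the stretch says where it lies on the way, which is another measure.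

At which point of the stretch is N1-N7 halfway through its change? N1-N7 reaches half of its change at 63% of the stretch of the path in which the bonds change.

Next, the bond to look at is again N1-N7: 74% into the stretch of the path in which the bonds change, the electronic energy at B3LYP-D3(BJ)/def2-SVP in the gas phase stands at 0.2 kcal/mol below the minimum at the reactant end of the path; N1-N7 is 1.75 Å long (bond order 0.82). The point at 74% of that stretch is not the path's end: its energy stands 22.4 kcal/mol above the minimum at the product end of the path. The calculation gives a reaction energy in electronic energy between the minima at the two ends of the path at B3LYP-D3(BJ)/def2-SVP in the gas phase that comes to -22.6 kcal/mol.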